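`C/[CH:4]=[CH:1]/[CH2:9][O:7]/[CH:2]=[CH:5]\C(F)(F)F`

I start with the bonds. C5-C4 forms. O7-C9 breaks. Those are the two events that decide everything in `C/[CH:4]=[CH:1]/[CH2:9][O:7]/[CH:2]=[CH:5]\C(F)(F)F>>C[C@@H:4]([CH:1]=[CH2:9])[C@@H:5](C(F)(F)F)[CH:2]=[O:7]`.

The remaining changes I read off the drawing. C2-O7 rises to a double bond. C9-C1 rises to a double bond. C5-C2 drops to a single bond. C1-C4 drops to a single bond. I trace the atoms round: C4, C1, C9, O7, C2, C5, and back to C4. At the transition state the reacting atoms form a ring of six atoms, and its shape is a boat. The trifluoromethyl group stands on C5, a methyl group on C4. The aldehyde `C=C[C@H](C)[C@H](C=O)C(F)(F)F` comes out.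

Now my questions. How high is the saddle point? And which number do I mean when I say "the barrier"? I fix a convention: what follows is electronic energy at ωB97M-V/def2-TZVP on geometries from B3LYP-D3(BJ)/def2-SVP in the gas phase wherever nothing else is named, with each barrier counted from the reactant at its lowest located minimum.

In that convention I get a 34.2 kcal/mol barrier in electronic energy above the reactant at its lowest located minimum at ωB97M-V/def2-TZVP//B3LYP-D3(BJ)/def2-SVP in the gas phase. That is the bare number. I move on, one kind after another.

Zero-point energy comes next: going from electronic energy to electronic energy with zero-point energy at B3LYP-D3(BJ)/def2-SVP in the gas phase lowers the barrier, counted from the reactant at its lowest located minimum, by 1.3 kcal/mol. I note a 32.9 kcal/mol barrier in electronic energy with zero-point energy above the reactant at its lowest located minimum at ωB97M-V/def2-TZVP//B3LYP-D3(BJ)/def2-SVP in the gas phase.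

Then enthalpy: going from electronic energy to enthalpy at B3LYP-D3(BJ)/def2-SVP in the gas phase lowers the barrier, counted from the reactant at its lowest located minimum, by 1.9 kcal/mol. The value is a 32.4 kcal/mol barrier in enthalpy above the reactant at its lowest located minimum at ωB97M-V/def2-TZVP//B3LYP-D3(BJ)/def2-SVP in the gas phase.

One definition before I go on. The free energy of activation is the free energy of the transition state, taken over all its motions but the one along the reaction path, counted from the free energy of the reactant. With every mode harmonic, going from electronic energy to free energy (harmonic, 1 atm) at B3LYP-D3(BJ)/def2-SVP in the gas phase raises the barrier, counted from the reactant at its lowest located minimum, by 1.6 kcal/mol. The calculation gives a 35.9 kcal/mol barrier in free energy (harmonic, 1 atm) above the reactant at its lowest located minimum at ωB97M-V/def2-TZVP//B3LYP-D3(BJ)/def2-SVP in the gas phase.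

What do the low modes do? With them treated apart, going from electronic energy to free energy (low modes after Grimme, 1 atm) at B3LYP-D3(BJ)/def2-SVP in the gas phase moves the barrier, counted from the reactant at its lowest located minimum, by 0.2 kcal/mol, which counts as about the same. I write down a 34.4 kcal/mol barrier in free energy (low modes after Grimme, 1 atm) above the reactant at its lowest located minimum at ωB97M-V/def2-TZVP//B3LYP-D3(BJ)/def2-SVP in the gas phase.

What remains of the kinds is the standard state. One molecule goes in and one comes out. With the modes harmonic again I find a 35.9 kcal/mol barrier in free energy (harmonic, 1 M) above the reactant at its lowest located minimum at ωB97M-V/def2-TZVP//B3LYP-D3(BJ)/def2-SVP in the gas phase.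

Now I keep the geometries and change the level. Side by side, on the geometries optimised at B3LYP-D3(BJ)/def2-SVP, the saddle point's and those of the minima on both sides, the barrier in electronic energy above the reactant at its lowest located minimum in the gas phase comes to 27.4 kcal/mol at B3LYP-D3(BJ)/def2-SVP, 25.5 kcal/mol at B3LYP-D3(BJ)/6-31G(d), 32.8 kcal/mol at ωB97X-D/6-311+G(d,p) and 34.2 kcal/mol at ωB97M-V/def2-TZVP. One shift: set against B3LYP-D3(BJ)/def2-SVP, B3LYP-D3(BJ)/6-31G(d)//B3LYP-D3(BJ)/def2-SVP lowers the barrier, counted from the reactant at its lowest located minimum, by 2.0 kcal/mol, both in electronic energy in the gas phase. The other: set against B3LYP-D3(BJ)/def2-SVP, ωB97X-D/6-311+G(d,p)//B3LYP-D3(BJ)/def2-SVP raises the barrier, counted from the reactant at its lowest located minimum, by 5.3 kcal/mol, both in electronic energy in the gas phase.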